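The bonds to be made and broken stand in the drawn reaction, `COc1cccc([C:7]2=[CH:8][CH2:9][CH:10]=[CH:5][CH2:6]2)c1>>COc1cccc(-[c:7]2[cH:8][cH:9][cH:10][cH:5][cH:6]2)c1.[H][H]`: H9-H6 forms, while H9-C9 and C6-H6 break. As drawn, from left to right, this step is a loss of dihydrogen from a cyclohexa-1,4-diene to an arene. In the reactant, `COc1cccc([C:7]2=[CH:8][CH2:9][CH:10]=[CH:5][CH2:6]2)c1`, a six-membered carbon ring runs C7, C8, C9, C10, C5, C6. C9 and C6 are its two methylene carbons, and they stand opposite each other in the ring. Each gives up one hydrogen, H9 from C9 and H6 from C6, and this pair leaves as the dihydrogen `[H][H]`. C9 lies between C8 and C10, each of which carries one hydrogen. C6 lies between C5, which carries one hydrogen, and C7, which carries none and bears a phenyl ring with a methoxy group meta to the link. The product `COc1cccc(-[c:7]2[cH:8][cH:9][cH:10][cH:5][cH:6]2)c1` is a biaryl: the six ring carbons now form a benzene ring, joined through C7 to the methoxyphenyl ring. The bonds C9-C8, C9-C10, C7-C6 and C6-C5, drawn single in the reactant, gain double-bond character in that benzene ring. C8-C7 and C5-C10, the drawn double bonds of the reactant, become bonds of the same ring. Every structure stays as optimised in the gas phase; a solvent model changes the energy alone; barriers are heights above the reactant at its lowest located minimum; barriers are told in electronic energy, at B3LYP-D3(BJ)/def2-SVP. This step has a barrier of 46.2 kcal/mol in the gas phase and one of 46.1 kcal/mol in a conductor-like polarizable continuum model of toluene: the change of medium shifts the barrier by -0.1 kcal/mol. Across the 117 steps counted in this class, the shifts centre on a median of -0.2 kcal/mol, with eight of ten inside -0.3 kcal/mol to -0.1 kcal/mol; this step, itself counted, lies at the upper edge of that span. Where a further step of this class comes in, to get the barrier in the conductor-like model of toluene, take 0.2 kcal/mol off the one in the gas phase; the margin on that is 0.1 kcal/mol, the span's greatest distance from the median; what the margin covers is the shift's spread among the counted steps, not a model's error. This step's barrier by the rule is 46.2 kcal/mol less 0.2 kcal/mol, which is 46.0 kcal/mol, beside 46.1 kcal/mol computed in the conductor-like model of toluene, and that leaves 0.1 kcal/mol, inside the margin; with nothing taken off the gap would be the same, 0.1 kcal/mol.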